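Bonds to make and break, reading `CC(C)(C)O[C:3](=[CH2:4])[N-:6][N+:7]#[C:1]C>>CC(C)(C)O[C:3]1=[N:6][N:7]=[C:1](C)[CH2:4]1`: C1-C4 is the new bond, and the list of bonds to break is empty. As drawn, from left to right, this step is a 1,5-electrocyclisation of an N-vinyl nitrile imine.

Left side, `[CH2:4]=[C:3]([N-:6][N+:7]#[C:1]C)OC(C)(C)C`: an open chain running C4, C3, N6, N7, C1, neutral overall, with a formal negative charge on N6 and a formal positive charge on N7. C4 is a methylene end, double-bonded to C3. C3 also carries the tert-butoxy group through its oxygen and has a single bond to N6. N7 is triple-bonded to C1, and C1 carries a methyl group.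

Right side, `C[C:1]1=[N:7][N:6]=[C:3](OC(C)(C)C)[CH2:4]1`: a five-membered ring of C3, N6, N7, C1 and C4, with no formal charges left. C1-C4 closes it by joining the two ends of the chain. C4 is now the one ring atom with no double bond, a methylene between C3 and C1. The drawn bonds inside the ring change as well: C3-C4 drops to a single bond, N6-C3 rises to a double bond, and C1-N7 goes from triple to double.

The geometries come from B3LYP-D3(BJ)/def2-SVP and stay the same at both levels; electronic energies in the gas phase are used throughout; by reaction energy is meant the difference between the reactant and the product, each at its lowest located minimum. For this step the calculation gives a reaction energy of -46.1 kcal/mol at B3LYP/def2-SVP and of -45.6 kcal/mol at B3LYP-D3(BJ)/def2-SVP: a shift of +0.5 kcal/mol. In this class, with 133 steps counted, the shift has a median of -1.5 kcal/mol, eight of ten from -2.1 kcal/mol to -0.7 kcal/mol; this step is among those counted and lies over that span. For a further step of this class, the reaction energy at B3LYP-D3(BJ)/def2-SVP is estimated as the one at B3LYP/def2-SVP less 1.5 kcal/mol; 0.8 kcal/mol is the margin (how far that span reaches from its median); it is the shift's spread that the margin measures: how near either level comes to the true value is another matter. Applied to this step, the rule turns -46.1 kcal/mol into -47.6 kcal/mol (less 1.5 kcal/mol); the calculation at B3LYP-D3(BJ)/def2-SVP has -45.6 kcal/mol, 2.0 kcal/mol away, outside the margin. On the same geometries the more reliable ωB97M-V/def2-TZVP gives this step a reaction energy of -56.7 kcal/mol.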